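The bonds at stake are those of `COC(=O)C[C:1]#[N+:6][S-:5].CC(=O)O[CH:8]=[CH2:7]>>COC(=O)C[C:1]1=[N:6][S:5][C@H:8](OC(C)=O)[CH2:7]1`: C1-C7 and S5-C8 form, while C1-N6 and C7-C8 each lose one unit of bond order as drawn, and neither of these two breaks. The step drawn here, read from left to right, is a 1,3-dipolar cycloaddition of a nitrile sulfide to an alkene.

The nitrile sulfide `COC(=O)C[C:1]#[N+:6][S-:5]` offers a chain of three atoms, C1, N6 and S5. As drawn, C1 is joined to N6 by a triple bond, N6 bears a formal positive charge, and S5 bears a formal negative charge and has no other bonded partner. C1 carries no hydrogen. Its one substituent is a methylene group, and this methylene group is attached to the carbonyl carbon of a methyl ester, which places the ester group one carbon away from the reacting chain.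

The alkene `[CH2:7]=[CH:8]OC(C)=O` is vinyl acetate. Its double bond joins C7, a terminal methylene end with two hydrogens, to C8, which carries one hydrogen and the single-bonded oxygen of the acetate group. The acetate group therefore sits directly on a reacting atom, whereas C7 bears hydrogens alone.

In the step as drawn, the carbon end of the chain meets the methylene end of the alkene, and C1-C7 forms. The sulfur end meets the oxygen-bearing carbon, and S5-C8 forms. Both ends of the chain are now tied to the two alkene carbons, so a ring closes. C1-N6 drops to a double bond, and C7-C8 drops to a single bond.

The product `COC(=O)C[C:1]1=[N:6][S:5][C@H:8](OC(C)=O)[CH2:7]1` is a five-membered ring that runs C1, N6, S5, C8, C7 and back to C1. It has no formal charges. N6 remains bonded to S5 and now has C1 as its only other neighbour. C7 is a ring methylene group with its two hydrogens, standing between C1 and C8. C8 carries S5, C7, the acetate oxygen and one hydrogen, and it is drawn as a stereocentre of one configuration. The side chain with the methyl ester stays on C1, and the ester and acetate groups keep all their own bonds.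

How far a bond has come means the share that it has made of its change in Wiberg bond order between the path's two ends; energies are electronic, at B3LYP-D3(BJ)/def2-SVP, in the gas phase, counted from the complex of the two partners. The barrier comes to 11.2 kcal/mol, the reaction energy to -38.8 kcal/mol. At the saddle point C1-C7 measures 2.19 Å (bond order 0.29) and S5-C8 measures 2.84 Å (bond order 0.22). There the two forming bonds have come 26% of their way on the mean; in its class, 410 steps computed alike, the median is 27% and eight of ten lie between 22% and 32%: this step lies inside that span. Of these steps the half with a reaction energy of -33.6 kcal/mol or under has its saddle points at a median of 26%, the other half at 29%: in this class the bonds have come less far at the saddle points of the more downhill steps; this step is of the more downhill half. Three classes computed alike, in the order of their median reaction energies, each with that median and with the median of how far the bonds have come at its saddle points: this step's class, 410 steps: -33.6 kcal/mol, 27%; a [2+2] cycloaddition of two ketenes to a 4-alkylidene beta-lactone (the diketene type), 251 steps: -30.8 kcal/mol, 33%; a Cope rearrangement, 509 steps: -2.0 kcal/mol, 49%. On a next step of this step's class allow for 5 points to either side of the class's median: eight of ten or more of its steps lie within that; less far the more downhill that next step is. For steps of this kind the more reliable ωB97M-V/def2-TZVP puts the reaction energy about 10 kcal/mol lower than B3LYP-D3(BJ)/def2-SVP does, which would make it about -49 kcal/mol for this step. At ωB97M-V/def2-TZVP the median reaction energy for this step's class would be about -44 kcal/mol in place of -33.6 kcal/mol.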